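Notes to self, on one saddle point seen through several levels.

Groups on the reacting atoms, straight from the drawing: `CC(=O)[CH:2]=[N+:9]=[N-:1].Fc1cccc(C[C:4]#[CH:7])c1>>CC(=O)[C@H:2]1[N:9]=[N:1][C:4](Cc2cccc(F)c2)=[CH:7]1`. C2 carries an acetyl group and one hydrogen, and it is bonded to N9, which is bonded to the terminal nitrogen N1. N9 has a positive formal charge and N1 a negative one; on the right-hand side neither has a formal charge. On the other partner, C7 is the terminal alkyne carbon with its hydrogen, and C4 carries a methylene link to a benzene ring with one fluorine on it.

Two bonds form: C2-C7 and N1-C4. C2-N9 drops to a single bond. C7-C4 is drawn triple on the left and double on the right. The drawn product has a ring of five atoms: C2, N9, N1, C4 and C7.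

The step drawn here, read from left to right, is a 1,3-dipolar cycloaddition of a diazo compound to an alkyne.

The saddle point and the minima on both sides were optimised at B3LYP-D3(BJ)/def2-SVP, in the gas phase; every other level here is a single point on those structures. At the saddle point the reacting atoms form a ring of five atoms, and the arrangement is s-trans: the oxygen of the carbonyl group on C2 is on the side of its bond to C2 away from the double bond C2-N9.

Open questions. How high is the barrier at the level of the optimisation? What does each other level give for it, and by how much does that number differ? What happens to the reaction energy from level to level?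

One convention for everything below: energies are given in electronic energy at B3LYP-D3(BJ)/def2-SVP in the gas phase and a barrier is counted from the complex of the two partners, unless something else is named.

For this step the calculation finds a 21.2 kcal/mol barrier in electronic energy above the complex of the two partners at B3LYP-D3(BJ)/def2-SVP in the gas phase. The two ends of the path are separated by a reaction energy that comes to -39.9 kcal/mol in electronic energy between the minima at the two ends of the path at B3LYP-D3(BJ)/def2-SVP in the gas phase.

Now the single points, one at a time, beginning with the one that keeps the basis set of the optimisation. It yields a 21.8 kcal/mol barrier in electronic energy above the complex of the two partners at B3LYP/def2-SVP//B3LYP-D3(BJ)/def2-SVP in the gas phase. Beside that barrier stands a reaction energy that comes to -40.1 kcal/mol in electronic energy between the minima at the two ends of the path at B3LYP/def2-SVP//B3LYP-D3(BJ)/def2-SVP in the gas phase. Going from B3LYP-D3(BJ)/def2-SVP to B3LYP/def2-SVP//B3LYP-D3(BJ)/def2-SVP, in electronic energy in the gas phase, moves the barrier, counted from the complex of the two partners, by 0.6 kcal/mol: the two values count as about the same.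

The next single point swaps the basis set and comes out with a 20.0 kcal/mol barrier in electronic energy above the complex of the two partners at B3LYP-D3(BJ)/6-31G(d)//B3LYP-D3(BJ)/def2-SVP in the gas phase. Its counterpart for the whole step is a reaction energy that comes to -43.1 kcal/mol in electronic energy between the minima at the two ends of the path at B3LYP-D3(BJ)/6-31G(d)//B3LYP-D3(BJ)/def2-SVP in the gas phase. Going from B3LYP-D3(BJ)/def2-SVP to B3LYP-D3(BJ)/6-31G(d)//B3LYP-D3(BJ)/def2-SVP, in electronic energy in the gas phase, lowers the barrier, counted from the complex of the two partners, by 1.2 kcal/mol.

Then another functional, back on the basis set of the optimisation, which returns a 24.0 kcal/mol barrier in electronic energy above the complex of the two partners at ωB97X-D/def2-SVP//B3LYP-D3(BJ)/def2-SVP in the gas phase. For the whole step it has a reaction energy that comes to -46.6 kcal/mol in electronic energy between the minima at the two ends of the path at ωB97X-D/def2-SVP//B3LYP-D3(BJ)/def2-SVP in the gas phase. Going from B3LYP-D3(BJ)/def2-SVP to ωB97X-D/def2-SVP//B3LYP-D3(BJ)/def2-SVP, in electronic energy in the gas phase, raises the barrier, counted from the complex of the two partners, by 2.8 kcal/mol.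

The last entry pairs that same functional with another basis set, and the calculation arrives at a 25.8 kcal/mol barrier in electronic energy above the complex of the two partners at ωB97X-D/def2-TZVP//B3LYP-D3(BJ)/def2-SVP in the gas phase. The step itself then has a reaction energy that comes to -42.6 kcal/mol in electronic energy between the minima at the two ends of the path at ωB97X-D/def2-TZVP//B3LYP-D3(BJ)/def2-SVP in the gas phase. Going from B3LYP-D3(BJ)/def2-SVP to ωB97X-D/def2-TZVP//B3LYP-D3(BJ)/def2-SVP, in electronic energy in the gas phase, raises the barrier, counted from the complex of the two partners, by 4.6 kcal/mol.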